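Of the two molecules that meet in this step, which one pays the greater price for being bent into the shape of the transition state? The step as drawn is `COC[N:6]=[N+:2]=[N-:7].COB(OC)/[CH:5]=[CH:8]/C>>COC[N:6]1[N:2]=[N:7][C@H:8](C)[C@H:5]1B(OC)OC`. As drawn, from left to right, this step is a 1,3-dipolar cycloaddition of an azide to an alkene. Partner A is `COC[N:6]=[N+:2]=[N-:7]`, which bears N2, N6 and N7, and partner B is `C/[CH:8]=[CH:5]/B(OC)OC`, which bears C5 and C8.

Read the drawing atom by atom. In partner A the chain of three nitrogens runs N6, N2, N7; N6 carries the methoxymethyl group and N7 is the terminal atom. In partner B a carbon-carbon double bond joins C5 and C8; C5 carries the boron atom with its two methoxy groups, and C8 carries a methyl group. Two bonds form, N6-C5 and N7-C8. These join the ends of the nitrogen chain to the two carbons, so a five-membered ring closes, with boron on the ring carbon next to N6 and the methyl group on the ring carbon next to N7. C5-C8 drops to a single bond, and N6-N2 drops to a single bond as well.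

That leaves several questions open. How far have the new bonds come at the transition state? What has become of the bonds that the partners bring with them? Which partner gives electrons to the other? What does the bending cost, and how high is the climb?

By bond order is meant the Wiberg bond order in the IAO basis, by charge the IAO charge, at B3LYP-D3(BJ)/def2-SVP. The optimised saddle point has 2.17 Å for N6-C5 and 2.08 Å for N7-C8 at the transition state. For comparison, the product structure has N6-C5 at 1.47 Å at the product end of the path and N7-C8 at 1.49 Å. The calculation then shows N6-C5 with a bond order of 0.30 at the transition state and N7-C8 with a bond order of 0.40. N6-C5 has covered 31% of the way to its product bond order, and N7-C8 has covered 40% of the way to its product bond order. On average the two forming bonds stand at 36% of their change in bond order, and this is an early transition state. The bonds already present in the partners appear as N6-N2 with a bond order of 1.43 at the transition state, C5-C8 with a bond order of 1.47 and N2-N7 with a bond order of 2.05.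

For the transfer of electrons, the frontier orbitals are one place to look: the gap from the HOMO of partner B to the LUMO of partner A at B3LYP-D3(BJ)/def2-SVP, 6.1 eV, is smaller than the gap from the HOMO of partner A to the LUMO of partner B at B3LYP-D3(BJ)/def2-SVP, 6.9 eV. In the charges, partner B has given up 0.07 e of charge at the transition state, and partner A has taken up 0.07 e of charge at the transition state.

Now to the energies. Unless something else is named, barriers are counted from the separated molecules and given in free energy (harmonic, 1 atm), in the gas phase, at ωB97M-V/def2-TZVP//B3LYP-D3(BJ)/def2-SVP. On the price of bending, the electronic distortion energy of partner A at B3LYP-D3(BJ)/def2-SVP in the gas phase, 24.0 kcal/mol, is larger than that of partner B, 7.9 kcal/mol. Set against that price stands an electronic interaction energy of -20.4 kcal/mol between the two distorted partners at the transition state at B3LYP-D3(BJ)/def2-SVP in the gas phase. The path runs in one stage. For the climb, the calculation gives a barrier that comes to 34.0 kcal/mol above the separated molecules, in free energy (harmonic, 1 atm) at ωB97M-V/def2-TZVP//B3LYP-D3(BJ)/def2-SVP in the gas phase. The path ends with a -12.4 kcal/mol reaction energy between the separate, relaxed molecules of the two sides, in free energy (harmonic, 1 atm) at ωB97M-V/def2-TZVP//B3LYP-D3(BJ)/def2-SVP in the gas phase.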